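Student: How far does the barrier of this step, `CC[C@:5]1(CC#N)[CH2:9][C:3](=O)[O:1]1>>CC[C:5](CC#N)=[O:1].O=[C:3]=[CH2:9]`, differ from one level of theory to another?

Tutor: Start with the bonds, and take them by their labels. C9-C5 breaks, and O1-C3 breaks. C9-C3 rises to a double bond, and C5-O1 rises to a double bond. Walk round the drawn reactant and you meet a ring of four atoms: C5 is bonded to C9, C9 to C3, C3 to O1, and O1 back to C5. Outside the ring, C3 carries a carbonyl oxygen, while C5 carries an ethyl group and a cyanomethyl group. Cut the ring across the two bonds that break and two molecules come apart: one holds C5 and O1 as a ketone, the other holds C9 and C3, with the carbonyl oxygen still on C3. As drawn, from left to right, this step is a [2+2] cycloreversion of a beta-lactone to a ketene and a carbonyl compound.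

The structures tell us what has to change, and they leave the cost open. How high is the saddle point above the reactant? How much energy lies between the two sides? And what does each level of theory give for these two quantities?

The saddle point and the minima on both sides were optimised at B3LYP-D3(BJ)/def2-SVP in the gas phase. Every other level you meet here is a single point on those structures. Each number belongs to its own level, so read it with that name attached. Energies are given in electronic energy at B3LYP-D3(BJ)/def2-SVP in the gas phase, unless something else is named, and a barrier is counted from the reactant at its lowest located minimum.

Begin at the level of the geometry. The calculation finds a barrier of 54.2 kcal/mol in electronic energy above the reactant at its lowest located minimum at B3LYP-D3(BJ)/def2-SVP in the gas phase. Next to it stands a 28.8 kcal/mol reaction energy in electronic energy between the separate, relaxed molecules of the two sides at B3LYP-D3(BJ)/def2-SVP in the gas phase.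

Now change the basis set and keep the functional of the geometry's level. On those geometries the single points yield a barrier of 51.4 kcal/mol in electronic energy above the reactant at its lowest located minimum at B3LYP-D3(BJ)/def2-TZVP//B3LYP-D3(BJ)/def2-SVP in the gas phase. Alongside that barrier stands a 22.9 kcal/mol reaction energy in electronic energy between the separate, relaxed molecules of the two sides at B3LYP-D3(BJ)/def2-TZVP//B3LYP-D3(BJ)/def2-SVP in the gas phase. Set against B3LYP-D3(BJ)/def2-SVP, B3LYP-D3(BJ)/def2-TZVP//B3LYP-D3(BJ)/def2-SVP lowers the barrier, counted from the reactant at its lowest located minimum, by 2.8 kcal/mol, both in electronic energy in the gas phase.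

Next comes a level with a basis set of its own. On the same geometries the single points return a barrier of 55.3 kcal/mol in electronic energy above the reactant at its lowest located minimum at B3LYP/6-31G(d)//B3LYP-D3(BJ)/def2-SVP in the gas phase. With it comes a 24.9 kcal/mol reaction energy in electronic energy between the separate, relaxed molecules of the two sides at B3LYP/6-31G(d)//B3LYP-D3(BJ)/def2-SVP in the gas phase.

The last level brings another functional. On those geometries the single points deliver a barrier of 59.9 kcal/mol in electronic energy above the reactant at its lowest located minimum at ωB97X-D/def2-TZVP//B3LYP-D3(BJ)/def2-SVP in the gas phase. Beside that barrier stands a 28.7 kcal/mol reaction energy in electronic energy between the separate, relaxed molecules of the two sides at ωB97X-D/def2-TZVP//B3LYP-D3(BJ)/def2-SVP in the gas phase. Set against B3LYP-D3(BJ)/def2-SVP, ωB97X-D/def2-TZVP//B3LYP-D3(BJ)/def2-SVP raises the barrier, counted from the reactant at its lowest located minimum, by 5.7 kcal/mol, both in electronic energy in the gas phase.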